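`CC(=O)[CH:3]=[N+:8]=[N-:2].CC[C:4](C)=[S:7]`

Notes on this step. Bonds to make: C3-S7 and N2-C4, in `CC(=O)[CH:3]=[N+:8]=[N-:2].CC[C:4](C)=[S:7]>>CC[C@:4]1(C)[N:2]=[N:8][C@@H:3](C(C)=O)[S:7]1`. No drawn bond breaks outright; C3-N8 drops to a single bond and S7-C4 drops to a single bond.

Reading the partners: in `CC(=O)[CH:3]=[N+:8]=[N-:2]`, C3 carries one hydrogen and an acetyl group, N8 has the formal positive charge, and N2, the terminal nitrogen, has the formal negative charge. In `CC[C:4](C)=[S:7]`, C4 carries a methyl and an ethyl group and is double-bonded to S7. So S7 has to end up on C3 and N2 on C4, and `CC[C@:4]1(C)[N:2]=[N:8][C@@H:3](C(C)=O)[S:7]1` has a ring of five atoms: C4, N2, N8, C3, S7. Mind the labels: N2 is the atom that bonds to C4, and N8 stays in the middle, bonded to C3 and N2 in both drawings. The acetyl group stays on C3, the methyl and ethyl groups on C4.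

As drawn, from left to right, this step is a 1,3-dipolar cycloaddition of a diazo compound to a thiocarbonyl group.

For all that comes, the level is B3LYP-D3(BJ)/def2-SVP in the gas phase and the energies are given in electronic energy, unless something else is named; a barrier is counted from the complex of the two partners. Bond orders are Wiberg bond orders in the IAO basis.

The atom pairs to watch are C3 with S7 and N2 with C4. 4% into the stretch of the path in which the bonds change, the electronic energy at B3LYP-D3(BJ)/def2-SVP in the gas phase stands at 7.8 kcal/mol above the complex of the two partners; C3-S7 is 2.86 Å long (bond order 0.05), N2-C4 is 2.62 Å long (0.06).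

Where does the transition state lie? The transition state lies at 48% of the stretch of the path in which the bonds change. And how far have the bond changes come there? Judged by how far the bond changes have come at the transition state, 37% on average (under 40% early, over 60% late), the transition state is early; the per cent of the stretch says where it lies on the way, which is another measure. Its shape is s-cis: the carbonyl oxygen is on the same side of its bond to C3 as the double bond C3-N8, and the reacting atoms form a ring of five atoms.

How high is the top of the climb? The calculation gives a barrier of 16.5 kcal/mol in electronic energy above the complex of the two partners at B3LYP-D3(BJ)/def2-SVP in the gas phase. Beside it stands a barrier of 17.9 kcal/mol in electronic energy above the complex of the two partners at ωB97M-V/def2-TZVP//B3LYP-D3(BJ)/def2-SVP in the gas phase.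

Do C3-S7 and N2-C4 change together or one after the other? Along the path N2-C4 and C3-S7 change together. Along the path the bonds change in one stage. Where does each new bond reach the middle of its change? C3-S7 reaches half of its change at 58% of the stretch of the path in which the bonds change, and N2-C4 reaches half of its change at 57% of that stretch.

Look again at C3-S7 and N2-C4. 96% into the stretch of the path in which the bonds change, the electronic energy at B3LYP-D3(BJ)/def2-SVP in the gas phase stands at 6.5 kcal/mol below the complex of the two partners; C3-S7 is 1.98 Å long (bond order 0.87), N2-C4 is 1.56 Å long (0.91).

The point at 96% of that stretch is not the path's end: its energy stands 4.6 kcal/mol above the minimum at the product end of the path. The step has a reaction energy in electronic energy between the minima at the two ends of the path at B3LYP-D3(BJ)/def2-SVP in the gas phase that comes to -11.1 kcal/mol. With the geometries unchanged, a better level, ωB97M-V/def2-TZVP, gives this step a reaction energy of -18.9 kcal/mol.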